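`Clc1ccccc1[C:6]#[N+:8][O-:4].C[C:5]#[CH:1]`

A ring of five atoms holds the bonds that change: C6, N8, O4, C1 and C5. I write the step out with those labels: `Clc1ccccc1[C:6]#[N+:8][O-:4].C[C:5]#[CH:1]>>C[c:5]1[c:6](-c2ccccc2Cl)[n:8][o:4][cH:1]1`. C6 carries the benzene ring with its chlorine and is triply bonded to N8. O4 sits on N8. C5 carries the methyl group and is triply bonded to C1. C6-C5 is one new bond. O4-C1 is the other. As drawn, from left to right, this step is a 1,3-dipolar cycloaddition of a nitrile oxide to an alkyne.

Now my questions. How high is the barrier of this step? In which kind of energy do I quote it? From which zero do I count it? I fix a convention before I touch any number. Energies are given in electronic energy at ωB97M-V/def2-TZVP//B3LYP-D3(BJ)/def2-SVP in the gas phase and a barrier is counted from the separated molecules, unless something else is named.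

I start with the bare value. The saddle point carries a 16.3 kcal/mol barrier in electronic energy above the separated molecules at ωB97M-V/def2-TZVP//B3LYP-D3(BJ)/def2-SVP in the gas phase.

Zero-point energy is my next stop. Now I write down a 17.2 kcal/mol barrier in electronic energy with zero-point energy above the separated molecules at ωB97M-V/def2-TZVP//B3LYP-D3(BJ)/def2-SVP in the gas phase.

Then I turn to enthalpy. The entry here is a 16.7 kcal/mol barrier in enthalpy above the separated molecules at ωB97M-V/def2-TZVP//B3LYP-D3(BJ)/def2-SVP in the gas phase.

Free energy comes next, in its harmonic form. I note a 28.8 kcal/mol barrier in free energy (harmonic, 1 atm) above the separated molecules at ωB97M-V/def2-TZVP//B3LYP-D3(BJ)/def2-SVP in the gas phase.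

The treatment after Grimme places each vibration's entropy between that of a harmonic oscillator and that of a free rotor, closer to the rotor the softer the vibration, and it leaves zero-point energy and enthalpy harmonic. With that treatment I note a 29.2 kcal/mol barrier in free energy (low modes after Grimme, 1 atm) above the separated molecules at ωB97M-V/def2-TZVP//B3LYP-D3(BJ)/def2-SVP in the gas phase.

The standard state is the last thing I change. I write a 26.9 kcal/mol barrier in free energy (harmonic, 1 M) above the separated molecules at ωB97M-V/def2-TZVP//B3LYP-D3(BJ)/def2-SVP in the gas phase. Beside it goes a 27.3 kcal/mol barrier in free energy (low modes after Grimme, 1 M) above the separated molecules at ωB97M-V/def2-TZVP//B3LYP-D3(BJ)/def2-SVP in the gas phase.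

Now I move the zero. Counted anew, the saddle point carries a 20.7 kcal/mol barrier in electronic energy above the complex of the two partners at ωB97M-V/def2-TZVP//B3LYP-D3(BJ)/def2-SVP in the gas phase. In free energy, that same start gives a 23.7 kcal/mol barrier in free energy (harmonic, 1 atm) above the complex of the two partners at ωB97M-V/def2-TZVP//B3LYP-D3(BJ)/def2-SVP in the gas phase. With the low modes after Grimme, it gives a 22.5 kcal/mol barrier in free energy (low modes after Grimme, 1 atm) above the complex of the two partners at ωB97M-V/def2-TZVP//B3LYP-D3(BJ)/def2-SVP in the gas phase.

How far apart do the two zeros lie? Counted from the complex of the two partners the barrier in electronic energy at B3LYP-D3(BJ)/def2-SVP in the gas phase is 6.0 kcal/mol higher than counted from the separated molecules. Keep basis-set superposition in mind: with a double-zeta basis, partners that sit close use each other's basis functions, so the complex and the saddle point both come out a few kcal/mol too low relative to the separated molecules.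

Where does the step lead? The step ends with a -76.8 kcal/mol reaction energy in electronic energy between the minima at the two ends of the path at ωB97M-V/def2-TZVP//B3LYP-D3(BJ)/def2-SVP in the gas phase. The geometry's own method shows a -71.4 kcal/mol reaction energy in electronic energy between the minima at the two ends of the path at B3LYP-D3(BJ)/def2-SVP in the gas phase.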